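Read as drawn, `CC(C)(C)[C:1]#[N+:5][S-:8].[CH:9]#[CH:3]>>CC(C)(C)[c:1]1[n:5][s:8][cH:3][cH:9]1` places a tert-butyl group on C1, the nitrile carbon of the first molecule, and leaves one hydrogen on each of C9 and C3, the two carbons of acetylene. As drawn, from left to right, this step is a 1,3-dipolar cycloaddition of a nitrile sulfide to an alkyne.

In the nitrile sulfide, the central carbon of the tert-butyl group is bonded to C1, C1 is joined to N5 by a triple bond, and N5 is joined to S8 by a single bond. The formal charges stand on the last two of these atoms: plus on N5, minus on S8. C1 and S8 are the two ends of this three-atom unit. C1 carries the tert-butyl group as its only substituent, S8 carries nothing beyond its bond to N5, and N5 in the middle carries no substituent at all. The second molecule is the bare alkyne, a triple bond between C9 and C3 with one hydrogen on each carbon; its two ends are identical as drawn, and only the labels tell them apart.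

Two bonds form, and each joins an end of the three-atom unit to an end of the alkyne: C1-C9 and S8-C3. In a drawing with localised bonds, C1-N5 drops to a double bond, and C9-C3 drops to a double bond as well. The product holds a new five-membered ring of C1, N5, S8, C3 and C9 and carries no formal charges; the tert-butyl group stays on C1, and C3 and C9 each keep their hydrogen.

In this class two molecules meet at the saddle point; level, geometries and harmonic frequencies: B3LYP-D3(BJ)/def2-SVP; ideal gases, 298.15 K, 1 atm each; barriers count from the separated molecules. From electronic to Gibbs free energy a barrier adds three changes: zero-point energy, thermal enthalpy, and entropy times minus the temperature. In electronic energy 5.6 kcal/mol, in free energy 15.6 kcal/mol: this reaction's correction comes to +10.0 kcal/mol. Two molecules become one unit at the saddle point, so free motion turns into vibration: the entropy term alone comes to +10.1 kcal/mol. 337 reactions counted for the class: a median correction of +12.0 kcal/mol, four in five between +10.6 kcal/mol and +13.8 kcal/mol; here it lies under that range. What to try on a further reaction of the class: add 12.0 kcal/mol, allow a margin of 1.8 kcal/mol; at least four cases in five stayed inside that. For this reaction the sum is 17.6 kcal/mol, the computed barrier 15.6 kcal/mol: a gap of 2.0 kcal/mol, outside the margin.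

How often such an estimate holds was counted on some computed cases of the class; for further cases it may hold less often.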